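I start from the drawing: `C[C:3](/[CH:5]=[C:4](/C1CCC1)[CH:9]=[CH2:1])=[C:7]=O>>C[C:3]1=[CH:5][C:4](C2CCC2)=[CH:9][CH2:1][C:7]1=O`.

C7-C1 has to form. That is the one new bond as drawn, and the drawing marks nothing as broken outright. C7 is the ketene carbon that carries the oxygen, and C1 is the methylene end of the chain. C7 bonds to C1, so a ring closes. The product carries a six-membered ring with a ketone in it and a cyclobutyl group on it. C3-C5 rises to a double bond. C4-C9 rises to a double bond too. C7-C3, C5-C4 and C9-C1 each drop to a single bond.

As drawn, from left to right, this step is a six-electron ring closure of a dienylketene to a cyclohexa-2,4-dienone.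

Two questions stand open. How high is the saddle point of this closure? How far does that number move when I change the kind of energy or the level?

I fix the terms now: the level is ωB97M-V/def2-TZVP//B3LYP-D3(BJ)/def2-SVP in the gas phase and the energies are given in electronic energy, unless something else is named; a barrier is counted from the reactant at its lowest located minimum. For this closure the calculation gives a barrier of 12.9 kcal/mol in electronic energy above the reactant at its lowest located minimum at ωB97M-V/def2-TZVP//B3LYP-D3(BJ)/def2-SVP in the gas phase.

That is my starting number, and I go through the kinds of energy one at a time. I add the zero-point term and reach a barrier of 12.4 kcal/mol in electronic energy with zero-point energy above the reactant at its lowest located minimum at ωB97M-V/def2-TZVP//B3LYP-D3(BJ)/def2-SVP in the gas phase. Enthalpy is my next stop, with a barrier of 11.8 kcal/mol in enthalpy above the reactant at its lowest located minimum at ωB97M-V/def2-TZVP//B3LYP-D3(BJ)/def2-SVP in the gas phase. Free energy comes next, and I write down a barrier of 13.3 kcal/mol in free energy (harmonic, 1 atm) above the reactant at its lowest located minimum at ωB97M-V/def2-TZVP//B3LYP-D3(BJ)/def2-SVP in the gas phase. Treating the low modes after Grimme brings me to a barrier of 13.2 kcal/mol in free energy (low modes after Grimme, 1 atm) above the reactant at its lowest located minimum at ωB97M-V/def2-TZVP//B3LYP-D3(BJ)/def2-SVP in the gas phase.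

The standard state of a free energy for dissolved species is the reference concentration at which each species is counted, as against a reference pressure for a gas. Changing to that reference, I arrive at a barrier of 13.3 kcal/mol in free energy (harmonic, 1 M) above the reactant at its lowest located minimum at ωB97M-V/def2-TZVP//B3LYP-D3(BJ)/def2-SVP in the gas phase. With the low modes after Grimme again, I land on a barrier of 13.2 kcal/mol in free energy (low modes after Grimme, 1 M) above the reactant at its lowest located minimum at ωB97M-V/def2-TZVP//B3LYP-D3(BJ)/def2-SVP in the gas phase.

Now I keep the geometries and change the level. Side by side, the barrier in electronic energy above the reactant at its lowest located minimum in the gas phase, always with the saddle point and the minima on both sides as optimised at B3LYP-D3(BJ)/def2-SVP, comes to 9.6 kcal/mol at B3LYP-D3(BJ)/def2-SVP, 9.0 kcal/mol at B3LYP-D3(BJ)/6-31G(d), 13.3 kcal/mol at M06-2X/6-311+G(d,p) and 12.9 kcal/mol at ωB97M-V/def2-TZVP. I measure each shift from the level of the geometry itself. One comparison comes out like this: in electronic energy in the gas phase, the change from B3LYP-D3(BJ)/def2-SVP to B3LYP-D3(BJ)/6-31G(d)//B3LYP-D3(BJ)/def2-SVP moves the barrier, counted from the reactant at its lowest located minimum, by 0.6 kcal/mol, which counts as about the same. The other functional comes next: in electronic energy in the gas phase, the change from B3LYP-D3(BJ)/def2-SVP to M06-2X/6-311+G(d,p)//B3LYP-D3(BJ)/def2-SVP raises the barrier, counted from the reactant at its lowest located minimum, by 3.7 kcal/mol.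

That leaves the end of the path. The step has a -35.0 kcal/mol reaction energy in electronic energy between the minima at the two ends of the path at B3LYP-D3(BJ)/def2-SVP in the gas phase. It also has a -35.1 kcal/mol reaction energy in electronic energy between the minima at the two ends of the path at ωB97M-V/def2-TZVP//B3LYP-D3(BJ)/def2-SVP in the gas phase.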